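The bonds to be made and broken can be read from the atom labels of the reaction as drawn: `C[S@:6]([CH2:3][CH3:8])=[N:1]S(=O)(=O)c1ccccc1>>[CH2:8]=[CH2:3].C[S:6][NH:1]S(=O)(=O)c1ccccc1`. As drawn, from left to right, this step is a syn elimination of a sulfilimine over five centres, the nitrogen taking the beta hydrogen, giving an alkene and a sulfenamide. On the product side H8-N1 is the new bond, while H8-C8 and C3-S6 are gone. The left side is one molecule, `[CH3:8][CH2:3][S@@:6](C)=[N:1]S(=O)(=O)c1ccccc1`, whose sulfur S6 is a stereocentre as drawn. S6 carries a methyl group and a double bond to N1, and the ethyl group is attached to it through the methylene carbon C3. C8 is the terminal methyl carbon of that ethyl group, and H8 is one of its three hydrogens. N1 bears a benzenesulfonyl group and has no hydrogen on the left side. Neither structure carries a formal charge as drawn. The right side is two molecules. The first, `[CH2:8]=[CH2:3]`, is ethene, built from the two carbons of the former ethyl group: C8-C3 rises to a double bond, and each of these carbons is a methylene end. The second, `C[S:6][NH:1]S(=O)(=O)c1ccccc1`, is the sulfenamide, in which N1 carries the former H8. The sulfur-nitrogen bond is drawn double on the left side and single on the right side. S6 is no longer a stereocentre in this molecule.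

Throughout this class one molecule becomes two; each reaction energy is the difference between the separate, relaxed molecules of the two sides: what the product side has, less what the reactant side has; everything here is at B3LYP-D3(BJ)/def2-SVP in the gas phase, the geometries and harmonic frequencies too. The correction of this step is -3.0 kcal/mol: its reaction energy is 0.3 kcal/mol in electronic energy and -2.7 kcal/mol with zero-point energy. Every vibration keeps some energy even at absolute zero, its zero-point energy; one molecule ends as two, so some vibrations have turned into free motion, and the product side holds less zero-point energy. Across all classes, over 8,144 computed steps in which one molecule becomes two (none larger than 24 non-hydrogen atoms), the median of the corrections is -3.8 kcal/mol and four in five fall between -5.0 kcal/mol and -2.4 kcal/mol; where no class is known, take 3.8 kcal/mol off the electronic reaction energy and keep a margin of 1.4 kcal/mol. -2.9 kcal/mol is the median correction of 39 counted steps of this one class; four in five of them lie from -3.1 kcal/mol to -2.3 kcal/mol; the step told here stands inside that range. On a further step of the class the estimate of the reaction energy with zero-point energy is its electronic reaction energy less 2.9 kcal/mol, give or take 0.6 kcal/mol (how far that range reaches from its median); such a margin covers the correction alone and says nothing of how accurate either reaction energy is. Worked on this step, the rule by the count of molecules gives -3.5 kcal/mol; computed: -2.7 kcal/mol; 0.8 kcal/mol apart, inside the count's margin of 1.4 kcal/mol. The class's rule yields 0.3 kcal/mol less 2.9 kcal/mol, that is -2.6 kcal/mol, and leaves 0.1 kcal/mol to the computed -2.7 kcal/mol: inside the class's margin of 0.6 kcal/mol; on this step the class's rule is the closer of the two. B3LYP-D3(BJ)/def2-SVP puts this step's electronic reaction energy too low: on the same geometries ωB97M-V/def2-TZVP gives +5.5 kcal/mol. With zero-point energy that makes +2.5 kcal/mol, which is uphill, not downhill.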